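`N#C[C:1]1=[C:5](C#N)[C@:3]2(c3cc(F)cc(F)c3)[CH:11]=[CH:9][C@H:2]1[CH2:6][CH2:7]2`

Take nothing on trust and start with the drawing. C3 carries the difluorophenyl group and is bonded to C5, which bears a cyano group. C2 carries only a hydrogen and is bonded to C1, which bears the other cyano group. C6 and C7 are methylene carbons, joined to each other, and they bridge C2 and C3. The reaction as drawn is `N#C[C:1]1=[C:5](C#N)[C@:3]2(c3cc(F)cc(F)c3)[CH:11]=[CH:9][C@H:2]1[CH2:6][CH2:7]2>>N#C[c:1]1[c:5](C#N)[c:3](-c2cc(F)cc(F)c2)[cH:11][cH:9][cH:2]1.[CH2:6]=[CH2:7]`. The step drawn here, read from left to right, is a retro-Diels-Alder loss of an alkene from a bicyclooctadiene to an arene. C3-C7 and C2-C6 break, and C6 and C7 leave as the alkene.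

The forecaster reasoned that both bridge bonds would lengthen through a single transition state with no intermediate on the way. It reasoned that C3 could spread partial radical or carbanion-like character into the aryl ring and, mistakenly, into the cyano-bearing neighbour (C5 is the middle carbon of an allyl unit, so that character would reach C1 instead), whereas C2 would offer less such stabilization. C3-C7 should therefore stretch earlier than C2-C6. The forecaster argued that a strong driving force should keep the transition state from lying toward the products. It judged that the transition state would be central. The forecaster thought that breaking two strong carbon-carbon bonds would cost energy before the new ring paid it back, and that the cyano groups should weaken the bridge bonds.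

Before any number, two conventions are needed. Energies are given in electronic energy at B3LYP-D3(BJ)/def2-SVP in the gas phase, unless something else is named, and a barrier is counted from the minimum at the reactant end of the path. By bond order is meant the Wiberg bond order in the IAO basis.

Does the path stop anywhere on the way? The blind forecast that the path would run in one stage holds: the path has a single stage.

How high is the climb? The climb comes out as a 30.1 kcal/mol barrier in electronic energy above the minimum at the reactant end of the path at B3LYP-D3(BJ)/def2-SVP in the gas phase. Beside it stands a 36.7 kcal/mol barrier in electronic energy above the minimum at the reactant end of the path at ωB97M-V/def2-TZVP//B3LYP-D3(BJ)/def2-SVP in the gas phase. The blind forecast of 33.0 kcal/mol for the barrier in electronic energy above the minimum at the reactant end of the path at B3LYP-D3(BJ)/def2-SVP in the gas phase lies 2.9 kcal/mol over the calculated value.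

Where does the transition state lie? The transition state comes at 45% of the stretch of the path in which the bonds change. The blind forecast that the transition state would be central holds: judged by how far the bond changes have come, the transition state is central.

What do C3-C7 and C2-C6 look like just past it? At 49% of the stretch of the path in which the bonds change the electronic energy at B3LYP-D3(BJ)/def2-SVP in the gas phase is 29.8 kcal/mol above the minimum at the reactant end of the path, with C3-C7 at 2.23 Å (bond order 0.37), C2-C6 at 2.06 Å (0.45).

Do these two bonds change together or one after the other? C3-C7 is half changed at 42% of the stretch of the path in which the bonds change, and C2-C6 is half changed at 48% of that stretch. The blind forecast that C3-C7 would change before C2-C6 along the path has the numbers leaning in its favour: they put C3-C7 ahead, though not by enough on every measure for a firm call.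

What remains of C3-C7 and C2-C6 further along? At 96% of the stretch of the path in which the bonds change the electronic energy at B3LYP-D3(BJ)/def2-SVP in the gas phase is 10.2 kcal/mol above the minimum at the reactant end of the path, with C3-C7 at 2.63 Å (bond order 0.05), C2-C6 at 2.58 Å (0.06). At 96% of that stretch the path is not yet at its end: the energy there lies 15.4 kcal/mol above the minimum at the product end of the path. The calculation gives a -5.2 kcal/mol reaction energy in electronic energy between the minima at the two ends of the path at B3LYP-D3(BJ)/def2-SVP in the gas phase.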